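`c1cc([C:9]#[N+:2][CH-:5]/[CH:1]=[CH:4]\[CH3:3])co1`

One bond breaks and one forms: H3-C3 breaks and H3-C9 forms, in the reaction `c1cc([C:9]#[N+:2][CH-:5]/[CH:1]=[CH:4]\[CH3:3])co1>>c1cc(/[CH:9]=[N:2]/[CH:5]=[CH:1]\[CH:4]=[CH2:3])co1`.

As drawn, from left to right, this step is a [1,6] shift of hydrogen from a methyl group, cis to the dipole on the far carbon of the vinyl group, to the nitrile carbon of a C-vinyl nitrile ylide, giving a 2-azatriene.

What sits around the reacting atoms? H3 starts on the methyl carbon C3. C3 is joined to C4, C4 is double-bonded to C1, and C1 is joined to C5, the carbon drawn with the formal negative charge. C5 is bonded to N2, the atom with the formal positive charge, and N2 is joined by the drawn triple bond to C9, which carries the furan ring. H3 therefore has to travel from one end of this chain to the other.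

The drawn chain changes as well. C3-C4 rises to a double bond, C4-C1 drops to a single bond, C1-C5 rises to a double bond, and N2-C9 drops from a triple to a double bond.

How far is the hydrogen from each carbon at the saddle point? The optimised structure has lengths of 1.43 Å for H3-C9 and 1.31 Å for H3-C3 at the transition state. The two ends of the path give the scale, with an H3-C3 distance of 1.10 Å at the reactant end of the path and an H3-C9 distance of 1.11 Å at the product end of the path.

How far has each bond come? By bond order is meant the Wiberg bond order in the IAO basis, by charge the IAO charge, at B3LYP-D3(BJ)/def2-SVP. The saddle point has H3-C3 with a bond order of 0.53 at the transition state and H3-C9 with a bond order of 0.39. H3-C3 has covered 44% of the way to its product bond order, and H3-C9 has covered 43% of the way to its product bond order. H3-C3 and H3-C9 are about equally far along at the transition state.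

What has happened along the chain by then? The chain carries C3-C4 with a bond order of 1.27 at the transition state, C4-C1 with a bond order of 1.56 and C1-C5 with a bond order of 1.30. Next to the nitrogen stands C5-N2 with a bond order of 1.43.

Does the hydrogen carry a different charge at the saddle point? The calculation has 0.13 e on H3 at the reactant end of the path and 0.13 e on H3 at the transition state.

Where does the saddle point lie between reactant and product? The two forming and breaking bonds have made 44% of their change in bond order on average, and this is a central transition state. How many stages does the path have? The path has a single stage.

How high is the climb? Unless something else is named, barriers are counted from the minimum at the reactant end of the path and given in free energy (low modes after Grimme, 1 M), in the gas phase, at ωB97M-V/def2-TZVP//B3LYP-D3(BJ)/def2-SVP. The calculation gives a 12.8 kcal/mol barrier at ωB97M-V/def2-TZVP//B3LYP-D3(BJ)/def2-SVP in the gas phase, in free energy (low modes after Grimme, 1 M), above the minimum at the reactant end of the path.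

Where does the step end? It closes with a -23.1 kcal/mol reaction energy at ωB97M-V/def2-TZVP//B3LYP-D3(BJ)/def2-SVP in the gas phase, in free energy (low modes after Grimme, 1 M), between the minima at the two ends of the path.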